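`Fc1ccccc1[C:2]#[N+:5][S-:7].COC[C:4]#[CH:6]>>COC[c:4]1[s:7][n:5][c:2](-c2ccccc2F)[cH:6]1`

`Fc1ccccc1[C:2]#[N+:5][S-:7].CC[C:4]#[CH:6]>>CC[c:4]1[s:7][n:5][c:2](-c2ccccc2F)[cH:6]1`

Read from left to right, both reactions drawn here are of one class: each is a 1,3-dipolar cycloaddition of a nitrile sulfide to an alkyne.

Swap one group on the alkyne and you have the other reaction: the methoxymethyl member carries a methoxymethyl group on C4, where the ethyl member carries an ethyl group. Both groups are joined to C4 through a methylene carbon. In the methoxymethyl member an ether oxygen comes next along the chain, with a methyl on it; in the ethyl member a methyl sits directly on that methylene.

The nitrile sulfide is the same in both members: an ortho-fluorophenyl ring on C2, C2 triple-bonded to N5, and N5 bonded to S7, drawn with a positive charge on N5 and a negative charge on S7. Its partner is a terminal alkyne, C4 triple-bonded to C6, with a hydrogen on C6.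

Two bonds form in each reaction. C2-C6 joins the aryl-bearing carbon of the nitrile sulfide to the hydrogen-bearing end of the alkyne, and S7-C4 joins the sulfur to the substituted end. No bond is drawn as breaking. C2-N5 and C6-C4, triple in the reactants, end up as bonds of the new ring. The varied group stands directly on a reacting atom: C4 gains the new bond to S7.

Each product is an isothiazole, a five-membered ring of one sulfur, one nitrogen and three carbons. Around the ring the atoms run S7, N5, C2, C6, C4. C2 keeps the fluorophenyl ring, C6 its hydrogen, and C4 the group of its member.

No structure is optimised anew for the other kind of energy: geometries and harmonic frequencies are those of B3LYP-D3(BJ)/def2-SVP; a barrier means, for both members, the height above the separated molecules; no lower barrier is named where the two lie within 1.0 kcal/mol; the level and the medium stay the same throughout: B3LYP-D3(BJ)/def2-SVP, in the gas phase; 298.15 K and 1 atm, ideal gas, are the conditions of the free energies; from two separated molecules a barrier in free energy also counts the free motion that is lost when the two move as one at the saddle point, which the electronic energy leaves out.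

The methoxymethyl member comes to a barrier of 5.5 kcal/mol in electronic energy, the ethyl member to one of 7.5 kcal/mol, a gap of 2.0 kcal/mol with the methoxymethyl member as the lower.

The barriers in free energy are 18.0 kcal/mol for the methoxymethyl member and 19.8 kcal/mol for the ethyl member, a gap of 1.8 kcal/mol with the methoxymethyl member as the lower.

The barriers move by +12.5 kcal/mol for the methoxymethyl member and by +12.3 kcal/mol for the ethyl member between electronic energy and free energy; with its sign, as the ethyl member's barrier less the methoxymethyl member's, the gap reads +2.0 kcal/mol and then +1.8 kcal/mol: a move of 0.2 kcal/mol.

Among 312 counted pairs that 247 reactions of the class form, a gap moves by 0.4 kcal/mol in the median where a barrier moves by 11.5 kcal/mol (sizes alone), and by 1.0 kcal/mol or less in eight pairs of ten; where the gap is called in electronic energy, in 99 pairs, the order holds in free energy in 73, turns in none and is too close to call in 26; this pair is one of those counted.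

For a further pair of this class, what the gap is in electronic energy serves as the estimate in free energy, and eight of ten stay within 1.0 kcal/mol of that; a barrier by itself moves by 11.5 kcal/mol in the median, at least twice as far as a gap (0.4 kcal/mol); how true the harmonic treatment is lies outside these numbers.

Worked on this pair: a move of 0.2 kcal/mol, within the allowance of 1.0 kcal/mol; the order of the two holds, with the methoxymethyl member the lower in electronic energy as in free energy.

How often such an estimate holds was counted on some computed cases of the class; for further cases it may hold less often.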